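Here is the step: `[Au+:5]<-1(<-[C:2]2N(C=CN2c2c(cc(cc2C)C)C)c2c(cc(C)cc2C)C)<-[C:4](c2c([NH2:1])cc(-c3ccccc3)cc2-c2ccc(OC)cc2)#[C:3]1C>>[Au:5]([C:4]1c2c(cc(-c3ccccc3)cc2-c2ccc(cc2)OC)[NH2+:1][C:3]=1C)<-[C:2]1N(c2c(C)cc(cc2C)C)C=CN1c1c(cc(cc1C)C)C`. Start at the methoxy group: it sits on a phenyl ring, and that ring is attached to the aniline ring, which also carries a second phenyl group and the amino nitrogen N1. From the aniline ring you step to C4, triple-bonded to C3, which carries a methyl group, and these two carbons together hold Au5 side-on. What else sits on the metal? At the start Au5 bears a dimesityl imidazolylidene carbene. Behind structures and energies stands a neural network potential named OrbMol v2. The system bears one positive charge in all, with no counterion. What happens here is the closure of a five-membered ring by a neighbouring heteroatom on a gold-bound alkyne. By the drawing, C3-N1 forms, and Au5-C3 breaks.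

The forecaster was given the drawing, the kind of step, the method and a note on the starting form, and no number. The forecaster took the carbene for a strong donor that kept the metal linear and fed it electron density, leaving the alkyne only moderately activated, though the same donor was thought to support the vinyl gold taking shape. N1 was judged a fair nucleophile, its lone pair partly shared with a ring that also bears a mildly withdrawing phenyl, while the methoxyphenyl group beside C4 was given little direct effect on the closure. The alkyne seemed well placed for attack, yet it had to bend substantially and the metal had to slip from a side-on hold to a single bond at C4, and the forecaster settled on a moderate barrier. The product gained a carbon-nitrogen sigma bond and a strong gold-carbon sigma bond, but it lost aniline conjugation and left the charge on a ring ammonium with nothing around it for support, which suggested a moderate descent. The saddle point was pictured as somewhat early to central, with N1 and C3 still well apart and Au5 already slipping away from C3.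

What did the calculation find? OrbMol v2 aims to copy ωB97M-V/def2-TZVPD; a small network trained at that level on like steps corrected its electronic energies. Zero-point energy is left out of the electronic energies. Gas-phase electronic energy is meant, measured from the first minimum. The calculation returns a climb of 12.0 kcal/mol to the saddle point. The path was traced from a single initial conformer. For the barrier the guess was 13.0 kcal/mol, 1.0 kcal/mol too high. The step ends 7.9 kcal/mol below its start, which leaves an activation barrier of 19.9 kcal/mol for the way back. For the end minus the start the forecast came to -8.0 kcal/mol, 0.1 kcal/mol too low. Only this one step of the cycle was calculated. And the geometry? C3-N1 is 2.25 Å at the top of the barrier and 1.52 Å in the final form. For C3-N1 at the saddle point the guess stood at 2.00 Å, 0.25 Å too short. Au5-C3 moves from 2.22 Å through 2.62 Å at the top of the barrier to 2.98 Å. On Au5-C3 in the transition state the forecaster named 2.70 Å, which is 0.08 Å too long. At the top of the barrier Au5-C4 comes to 2.10 Å; it is 2.21 Å in the starting form and 2.05 Å in the final form. C4-C3 goes from 1.24 Å through 1.26 Å at the top of the barrier to 1.34 Å. The angle Au5-C4-C3 reads 100° at the top of the barrier, against 74° in the starting form and 122° in the final form. At the top of the barrier Au5-C2 stands at 2.04 Å; it is 2.06 Å in the starting form and 2.05 Å in the final form. The angle C2-Au5-C4 is 170° both at the top of the barrier and in the final form.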